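Two bonds have to be made in `[Cl:2][C:9][Cl:1].CCOC(=O)C[C:5]#[CH:6]>>CCOC(=O)C[C:5]1=[CH:6][C@:9]1([Cl:2])[Cl:1]`: C9-C6 and C9-C5. The step drawn here, read from left to right, is an addition of a singlet carbene to an alkyne (a cyclopropene forms). The left side holds two molecules. The first is dichlorocarbene, `[Cl:2][C:9][Cl:1]`, in which the carbon C9 carries the two chlorine atoms Cl1 and Cl2 and nothing else. The second is an alkyne that is also an ethyl ester, `[CH:6]#[C:5]CC(=O)OCC`, and its carbon chain ends in the triple bond between C5 and C6. C6 is the terminal alkyne carbon and bears one hydrogen. C5 bears a methylene group, and this methylene group links it to the carbonyl carbon of the ester. The right side holds one molecule, `CCOC(=O)C[C:5]1=[CH:6][C:9]1([Cl:2])[Cl:1]`, made up of all the atoms of the two molecules on the left. Its ring has three atoms. In the product, C9 is joined to both C5 and C6, and these are the two new bonds. No bond is drawn as breaking. The link between C5 and C6 is drawn triple on the left and double on the right. C9 has four neighbours on the right: C5, C6, Cl1 and Cl2. C5 and C6 have three neighbours each. The comparison is of electronic energies in the gas phase; both levels are run on one set of geometries, from B3LYP-D3(BJ)/def2-SVP; reaction energies are differences between the separate, relaxed molecules of the two sides. This step's reaction energy reads -69.8 kcal/mol at M06-2X/def2-TZVP and -67.4 kcal/mol at ωB97M-V/def2-TZVP; that is a shift of +2.4 kcal/mol. Within the class, over 239 counted steps, the same change of level shifts the reaction energy by +2.7 kcal/mol in the median, by +1.9 kcal/mol to +3.4 kcal/mol in eight of ten; among those counted, this step lies inside that span. For a further step of this class, the estimate of the reaction energy at ωB97M-V/def2-TZVP is the value at M06-2X/def2-TZVP plus 2.7 kcal/mol, give or take 0.8 kcal/mol, that span's farthest reach from its median; the margin tells how well the one level can stand in for the other in this class, not how accurate either is. This step by the rule: -69.8 kcal/mol plus 2.7 kcal/mol comes to -67.1 kcal/mol; the value computed at ωB97M-V/def2-TZVP is -67.4 kcal/mol, 0.3 kcal/mol away, inside the margin.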